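`CCOC(=O)[C:6]#[N+:2][O-:4].C/[CH:5]=[CH:7]/C=O`

What happens to the bonds when this nitrile oxide meets this unsaturated aldehyde, and how high is the barrier of the step?

At the saddle point the reacting atoms form a ring of five atoms, C6, N2, O4, C5 and C7, and each carries its label in the reaction as drawn: `CCOC(=O)[C:6]#[N+:2][O-:4].C/[CH:5]=[CH:7]/C=O>>CCOC(=O)[C:6]1=[N:2][O:4][C@@H:5](C)[C@@H:7]1C=O`. The step drawn here, read from left to right, is a 1,3-dipolar cycloaddition of a nitrile oxide to an alkene.

Let us take the two molecules one at a time. The first is `CCOC(=O)[C:6]#[N+:2][O-:4]`. Its reacting chain of three atoms runs C6, N2, O4: C6 is triply bonded to N2, N2 carries a formal positive charge, and O4, singly bonded to N2, carries a formal negative charge. Beyond the reacting atoms, C6 bears an ethyl ester group, attached through the carbonyl carbon of the ester.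

The second molecule is `C/[CH:5]=[CH:7]/C=O`, an aldehyde with a carbon-carbon double bond between C5 and C7. C5 bears a methyl group and one hydrogen. C7 bears the formyl group and one hydrogen, and the methyl and formyl groups are drawn trans across the double bond.

Which atoms pair up? The ends of the first chain are C6 and O4, and the labels give the pairing: C6 meets C7, the carbon with the formyl group, and O4 meets C5, the carbon with the methyl group. Two bonds form in the step, C6-C7 and O4-C5. In the same step, C7-C5 drops to a single bond and C6-N2 drops to a double bond.

The product `CCOC(=O)[C:6]1=[N:2][O:4][C@@H:5](C)[C@@H:7]1C=O` holds a new five-membered ring, with the formal charges gone from N2 and O4. C5 and C7 are now stereocentres, each drawn with a defined configuration.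

B3LYP-D3(BJ)/def2-SVP for energies, geometries and harmonic frequencies alike, ideal gases at 298.15 K and 1 atm each; in this class two molecules meet at the saddle point, and barriers count from the separated molecules. The Gibbs free energy of activation is the electronic barrier plus the changes in zero-point energy and thermal enthalpy, plus the entropy term, which is minus the temperature times the change in entropy. This reaction's barrier: 5.1 kcal/mol in electronic energy, 18.9 kcal/mol in free energy; the correction is +13.8 kcal/mol. Two molecules become one unit at the saddle point, so free motion turns into vibration: the entropy term alone comes to +13.6 kcal/mol. In the 1,460 reactions counted for this class the median correction is +13.2 kcal/mol, four in five from +11.6 kcal/mol to +14.5 kcal/mol; here it lies inside that range. What to try on a further reaction of the class: add 13.2 kcal/mol, allow a margin of 1.6 kcal/mol; at least four cases in five stayed inside that. Here: 5.1 kcal/mol plus 13.2 kcal/mol makes 18.3 kcal/mol, against 18.9 kcal/mol computed: 0.6 kcal/mol apart, inside the margin.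

How often such an estimate holds was counted on some computed cases of the class; for further cases it may hold less often.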